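The bonds to be made and broken stand in the atom labels of this reaction: `Fc1c(F)c(F)c([C:6]#[N+:4][S-:2])c(F)c1F.C[C:3]#[C:1]Br>>C[c:3]1[s:2][n:4][c:6](-c2c(F)c(F)c(F)c(F)c2F)[c:1]1Br`.

As drawn, from left to right, this step is a 1,3-dipolar cycloaddition of a nitrile sulfide to an alkyne.

What is the first molecule? It is a nitrile sulfide whose chain runs C6, N4, S2. C6 is triply bonded to N4, and N4 is singly bonded to S2. As drawn, N4 carries a positive formal charge and S2 a negative one. C6 carries one substituent, a pentafluorophenyl group: a benzene ring with five fluorine atoms, its sixth ring carbon bonded to C6.

What is the second molecule? It is an alkyne with the triple bond C1-C3. Its two ends differ: C1 bears a bromine atom and C3 a methyl group. Neither carbon of the triple bond bears a hydrogen atom.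

Which bonds form? There are two, C6-C1 and S2-C3. C6-C1 joins the end of the chain that bears the fluorinated ring to the alkyne carbon that bears bromine. S2-C3 joins the sulfur end of the chain to the alkyne carbon that bears the methyl group.

Which bonds break? As drawn, none does. C6-N4 and C1-C3 are triple bonds in the reactants. Each stays between the same two atoms and gives up its triple-bond character. The link between N4 and S2 also stays.

What is new in the product? It has a five-membered ring of S2, N4, C6, C1 and C3, an isothiazole, closed by the two new bonds. Each ring carbon keeps its substituent: C6 the pentafluorophenyl group, C1 the bromine atom, C3 the methyl group.

Both barriers count from the separated molecules, at B3LYP-D3(BJ)/def2-SVP, with geometries and harmonic frequencies of that level, as ideal gases at 298.15 K and 1 atm each; in this class two molecules meet at the saddle point.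

A Gibbs free energy of activation adds to the electronic barrier the changes in zero-point energy, thermal enthalpy and, times minus the temperature, entropy.

In electronic energy 7.6 kcal/mol, in free energy 18.5 kcal/mol: this reaction's correction comes to +10.9 kcal/mol.

By itself the entropy term is +10.5 kcal/mol: two molecules that moved freely are one unit at the saddle point, and that motion is now vibration.

In the 337 reactions counted for this class the median correction is +12.0 kcal/mol, four in five from +10.6 kcal/mol to +13.8 kcal/mol; here it lies inside that range.

Adding 12.0 kcal/mol to the electronic barrier of each of these reactions gave the one in free energy to within 1.8 kcal/mol in at least four cases in five: the margin to keep.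

Here: 19.6 kcal/mol by the sum, 18.5 kcal/mol by the calculation: 1.1 kcal/mol apart, inside the margin.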